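`[CH2:5]=[S+:8][O-:1].C[C:9](C)=[CH:2]c1cccnc1`

A ring of five atoms, C5, S8, O1, C2 and C9, is where the bonds change in this step: `[CH2:5]=[S+:8][O-:1].C[C:9](C)=[CH:2]c1cccnc1>>C[C:9]1(C)[CH2:5][S:8][O:1][C@@H:2]1c1cccnc1`. As drawn, from left to right, this step is a 1,3-dipolar cycloaddition of a sulfine (a thiocarbonyl oxide) to an alkene.

One reactant, `[CH2:5]=[S+:8][O-:1]`, is the sulfine: a methylene carbon, C5, is double-bonded to S8, and an oxygen, O1, is singly bonded to the same sulfur. As drawn, S8 carries a formal positive charge and O1 a formal negative charge. The other reactant, `C[C:9](C)=[CH:2]c1cccnc1`, is an alkene whose double bond joins C9 to C2. At C9 stand two methyl groups; at C2 stand one hydrogen and a pyridine ring, attached through a ring carbon that is separated from the ring nitrogen by one further carbon. The product, `C[C:9]1(C)[CH2:5][S:8][O:1][C@@H:2]1c1cccnc1`, is one molecule with a saturated five-membered ring of three carbons, one sulfur and one oxygen, the sulfur and oxygen being adjacent. Two bonds are new on the product side: C5-C9 joins the methylene carbon of the sulfine to the alkene carbon with the two methyl groups, and O1-C2 joins the sulfine oxygen to the alkene carbon with the pyridine ring. Of the two drawn double bonds, C5-S8 drops to a single bond and C9-C2 drops to a single bond. The product is drawn with neither formal charge, and C2 is drawn as a stereocentre of one defined configuration.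

The class is one in which two molecules become one; a single level serves throughout, B3LYP-D3(BJ)/def2-SVP in the gas phase, for geometries and harmonic frequencies too; both reaction energies are taken between the separate, relaxed molecules of the two sides, the reactant side's energy being taken off the product side's. This step's reaction energy is -43.8 kcal/mol in electronic energy and -38.9 kcal/mol with zero-point energy: a correction of +4.9 kcal/mol. Every vibration keeps some energy even at absolute zero, its zero-point energy; two molecules end as one, so free motion has turned into further vibrations, and the product side holds more zero-point energy. Over all 22,029 computed steps in which two molecules become one, whatever their class, none larger than 28 non-hydrogen atoms, the middle one of the corrections is +4.5 kcal/mol; four in five stay between +3.4 kcal/mol and +5.6 kcal/mol; for a step whose class is not counted, that gives: electronic reaction energy plus 4.5 kcal/mol, margin 1.1 kcal/mol. That margin comes from the classes counted, most of them cycloadditions, and holds less often outside them. In this one class 512 steps are counted: median correction +4.7 kcal/mol, four fifths of them between +4.3 kcal/mol and +5.1 kcal/mol; the step told here stands inside that range. Knowing the class sharpens the estimate: add 4.7 kcal/mol to the electronic reaction energy of a further step to reach the one with zero-point energy, margin 0.4 kcal/mol, as far as that range reaches from the median; neither margin says how accurate a reaction energy is at this level: each measures the spread of the correction. On this step, by the count of molecules alone, -43.8 kcal/mol plus 4.5 kcal/mol gives -39.3 kcal/mol, 0.4 kcal/mol from the computed -38.9 kcal/mol: inside the count's margin of 1.1 kcal/mol. The class's rule yields -43.8 kcal/mol plus 4.7 kcal/mol, that is -39.1 kcal/mol, and leaves 0.2 kcal/mol to the computed -38.9 kcal/mol: inside the class's margin of 0.4 kcal/mol; of the two the class's rule lands nearer. The def2-SVP basis is too small for the bonds of oxidised sulfur. B3LYP-D3(BJ)/def2-SVP puts this step's electronic reaction energy too low: on the same geometries ωB97M-V/def2-TZVP gives -36.0 kcal/mol.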